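`O=[S@:3]1[CH2:4][CH:9]=[CH:5][C@@H:8](c2ncco2)[O:1]1`

C8 carries the oxazolyl group and is bonded to the ring oxygen O1. O1 is bonded to the sulfur S3, which also bears the sulfinyl oxygen and the methylene carbon C4. Between C4 and C8 lie C9 and C5, joined by a double bond. The ring has six atoms. As drawn, the step is `O=[S@:3]1[CH2:4][CH:9]=[CH:5][C@@H:8](c2ncco2)[O:1]1>>O=[S:3]=[O:1].c1coc(/[CH:8]=[CH:5]\[CH:9]=[CH2:4])n1`.

The step drawn here, read from left to right, is a retro-hetero-Diels-Alder loss of sulfur dioxide from a sultine to a diene.

What has to change? C4-S3 and C8-O1 break. C4-C9 rises to a double bond and C5-C8 rises to a double bond, while C9-C5 drops to a single bond. O1-S3 rises to a double bond.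

How hard ought that to be, judged from the drawing alone? The forecaster reasoned that the sulfur-carbon bond should be weak and that the small molecule released should be stable. It concluded that the barrier should lie below that of an ordinary all-carbon ring of this type. And what of the balance at the end? The forecaster judged that the two ring bonds lost should outweigh the new pi bonds and the extra conjugation, so the separate products should lie above the reactant. It reasoned that conjugation to the oxazolyl group should trim that cost.

A sceptic asks first what any energy refers to: the level is ωB97M-V/def2-TZVP//B3LYP-D3(BJ)/def2-SVP in the gas phase and the energies are given in electronic energy, unless something else is named; a barrier is counted from the reactant at its lowest located minimum. On that footing the saddle point stands at a barrier in electronic energy above the reactant at its lowest located minimum at ωB97M-V/def2-TZVP//B3LYP-D3(BJ)/def2-SVP in the gas phase that comes to 25.3 kcal/mol. The blind forecast of 23.0 kcal/mol for the barrier in electronic energy above the reactant at its lowest located minimum at ωB97M-V/def2-TZVP//B3LYP-D3(BJ)/def2-SVP in the gas phase was 2.3 kcal/mol too low.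

What if the method changes while the geometries stay put? On the geometries optimised at B3LYP-D3(BJ)/def2-SVP, the saddle point's and those of the minima on both sides, the barrier in electronic energy above the reactant at its lowest located minimum in the gas phase comes to 17.3 kcal/mol at B3LYP-D3(BJ)/def2-SVP, 13.3 kcal/mol at B3LYP-D3(BJ)/def2-TZVP, 24.7 kcal/mol at ωB97X-D/6-311+G(d,p), 23.2 kcal/mol at ωB97X-D/def2-TZVP and 25.3 kcal/mol at ωB97M-V/def2-TZVP. Each of these figures still has to be read against the level that made the geometries. The first comparison keeps the functional: in electronic energy in the gas phase, the change from B3LYP-D3(BJ)/def2-SVP to B3LYP-D3(BJ)/def2-TZVP//B3LYP-D3(BJ)/def2-SVP lowers the barrier, counted from the reactant at its lowest located minimum, by 4.0 kcal/mol. The other two change it: in electronic energy in the gas phase, the change from B3LYP-D3(BJ)/def2-SVP to ωB97X-D/6-311+G(d,p)//B3LYP-D3(BJ)/def2-SVP raises the barrier, counted from the reactant at its lowest located minimum, by 7.4 kcal/mol, and in electronic energy in the gas phase, the change from B3LYP-D3(BJ)/def2-SVP to ωB97X-D/def2-TZVP//B3LYP-D3(BJ)/def2-SVP raises the barrier, counted from the reactant at its lowest located minimum, by 5.9 kcal/mol.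

One question on the barrier remains: what do the surroundings do to it? Going from the gas phase to a conductor-like polarizable continuum model of acetonitrile at B3LYP-D3(BJ)/def2-SVP, in electronic energy, moves the barrier, counted from the reactant at its lowest located minimum, by 1.0 kcal/mol, which counts as about the same, and going from the gas phase to the SMD (solvation model based on density) continuum model of acetonitrile at B3LYP-D3(BJ)/def2-SVP, in electronic energy, moves the barrier, counted from the reactant at its lowest located minimum, by 1.0 kcal/mol, which counts as about the same. The second solvent comes next: going from the gas phase to a conductor-like polarizable continuum model of toluene at B3LYP-D3(BJ)/def2-SVP, in electronic energy, moves the barrier, counted from the reactant at its lowest located minimum, by 0.5 kcal/mol, which counts as about the same, and going from the gas phase to the SMD (solvation model based on density) continuum model of toluene at B3LYP-D3(BJ)/def2-SVP, in electronic energy, moves the barrier, counted from the reactant at its lowest located minimum, by 0.3 kcal/mol, which counts as about the same.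

Where does the step lead? The path ends with a reaction energy in electronic energy between the minima at the two ends of the path at B3LYP-D3(BJ)/def2-SVP in the gas phase that comes to -0.5 kcal/mol. It also shows a reaction energy in electronic energy between the minima at the two ends of the path at ωB97M-V/def2-TZVP//B3LYP-D3(BJ)/def2-SVP in the gas phase that comes to 0.0 kcal/mol. The products stand at a reaction energy in electronic energy between the separate, relaxed molecules of the two sides at ωB97M-V/def2-TZVP//B3LYP-D3(BJ)/def2-SVP in the gas phase that comes to 3.0 kcal/mol. The blind forecast of 5.0 kcal/mol for the reaction energy in electronic energy between the separate, relaxed molecules of the two sides at ωB97M-V/def2-TZVP//B3LYP-D3(BJ)/def2-SVP in the gas phase was 2.0 kcal/mol too high, which counts as a hit. The transition state computed for this step is the exo one.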